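The forecaster reasoned that a ring methylene carbon giving up both of its hydrogens as one molecule would be left divalent. The starting ring is `CC1(C)COC=N1`, written with labels as `CC1(C)N=C[O:7][CH2:8]1`. In it C8 carries H8a and H8b and is bonded to the ring oxygen O7 on one side and to the carbon bearing the two methyl groups on the other. The drawn products are `CC1(C)[C-:8]=[O+:7]C=N1` and `[H][H]`. Going from one side to the other, C8-H8a breaks, C8-H8b breaks and H8a-H8b forms, so the reacting atoms C8, H8a and H8b make a ring of three atoms at the saddle point.

The forecaster thought that the lone pair of O7 would feed the empty orbital of the emerging divalent carbon. It reasoned that this donation would be the only help available to the system. The forecaster held that the carbon with the two methyl groups would contribute nothing electronically. On the cost, the forecaster argued that two strong bonds from carbon to hydrogen would have to be largely broken before the new bond between the hydrogens could pay anything back. It expected a costly step for that reason, somewhat cheaper than a plain alkane would need because of the oxygen lone pair. On the geometry, the forecaster pictured an unsymmetrical saddle point. One hydrogen was expected to be stretched away from carbon already, and the other was expected to remain closer to it. The forecaster assumed that H8b would be the more advanced of the two. The forecaster judged that the product side would lie high above the reactant, and it concluded that the transition state should therefore be late.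

The geometry comes next. In the reactant the two bonds from C8 to hydrogen start alike, with C8-H8a measuring 1.10 Å at the reactant end of the path and C8-H8b measuring 1.10 Å. The calculation locates a saddle point with a single imaginary frequency of 884i cm-1, and its reacting triangle has H8a-H8b at 0.93 Å and C8-H8a at 1.29 Å and C8-H8b at 1.85 Å at the transition state. The free molecule of hydrogen, for reference, has H8a-H8b measuring 0.76 Å at the product end of the path. Between the two bonds to carbon, C8-H8b at the transition state, 1.85 Å, is longer than C8-H8a, 1.29 Å. In the motion across the saddle point, C8-H8b makes up 47% of the stretching of the three forming and breaking bonds in the imaginary mode, while C8-H8a makes up 32% of the stretching of the three forming and breaking bonds in the imaginary mode.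

Distances are one gauge of the changing bonds and the electronic description is another; here bond orders are Wiberg bond orders in the IAO basis and charges are IAO charges, at B3LYP-D3(BJ)/def2-SVP. By that gauge, the bond order of C8-H8b at the transition state, 0.46, is smaller than that of C8-H8a, 0.53, and the calculation gives a bond order of 0.42 for H8a-H8b at the transition state. The neighbouring bond to oxygen shows a bond order of 1.17 for C8-O7. As to progress, the three forming and breaking bonds have made 47% of their change in bond order on average, and the calculation gives a synchronicity of 0.94 at the transition state. Along the path the bonds change in one stage. The charges separate the two hydrogens: the calculation gives H8a with a charge of 0.14 e at the transition state and H8b with a charge of -0.05 e.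

What remains is the cost of reaching this point. For the energies, what follows is electronic energy at M06-2X/def2-TZVP on geometries from B3LYP-D3(BJ)/def2-SVP in the gas phase wherever nothing else is named, with each barrier counted from the minimum at the reactant end of the path. The calculation gives a barrier of 95.5 kcal/mol in electronic energy above the minimum at the reactant end of the path at M06-2X/def2-TZVP//B3LYP-D3(BJ)/def2-SVP in the gas phase. For the whole step it gives a reaction energy of 76.9 kcal/mol in electronic energy between the minima at the two ends of the path at M06-2X/def2-TZVP//B3LYP-D3(BJ)/def2-SVP in the gas phase.

The guesses can now be taken one at a time. On the hydrogen that stays closer to carbon, the blind forecast of 1.30 Å for C8-H8a at the transition state came out 0.01 Å too long, which counts as a hit. On the other hydrogen, the forecast of 1.60 Å for C8-H8b came out 0.25 Å too short. On the height of the saddle point, the blind forecast of 80.0 kcal/mol for the barrier in electronic energy above the minimum at the reactant end of the path at M06-2X/def2-TZVP//B3LYP-D3(BJ)/def2-SVP in the gas phase came out 15.5 kcal/mol too low. On where the saddle point lies along the path, the blind forecast that the transition state would be late does not hold: the transition state is central.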